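`Fc1ccc([N:4]=[N+:1]=[N-:5])cc1.CCO[C:8](C)=[CH2:6]`

The question is what exchanging the 4-fluorophenyl group on N4 of an azide for a methoxymethyl group does to its cycloaddition onto an enol ether.

In `Fc1ccc([N:4]=[N+:1]=[N-:5])cc1.CCO[C:8](C)=[CH2:6]>>CCO[C@:8]1(C)[N:4](c2ccc(F)cc2)[N:1]=[N:5][CH2:6]1`, N4 of the azide carries the 4-fluorophenyl group, C8 of the ether carries an ethoxy group and a methyl group, and C6 is a methylene end. The second member has the azide `COC[N:4]=[N+:1]=[N-:5]`, with a methoxymethyl group on N4, and the same partner `[CH2:6]=[C:8](C)OCC`. N4-C8 forms and N5-C6 forms, and these two bonds close a ring of five atoms. The varied group stands on N4, an atom that gains a bond.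

The forecaster reasoned that the ether oxygen would make the alkene the donor and the azide the acceptor. It expected negative charge to gather on N4 and its substituent at the transition state. The forecaster argued that the 4-fluorophenyl group would lower the acceptor orbital of the azide and would spread that charge by conjugation. The forecaster thought that the methoxymethyl group could do neither. The forecaster concluded that the 4-fluorophenyl member would have the lower barrier, and it guessed a definite gap between the two.

Unless something else is named, an energy here is an electronic energy at ωB97M-V/def2-TZVP on geometries from B3LYP-D3(BJ)/def2-SVP in the gas phase and a barrier is counted from the separated molecules. In the calculation, the barrier in electronic energy above the separated molecules at ωB97M-V/def2-TZVP//B3LYP-D3(BJ)/def2-SVP in the gas phase of the methoxymethyl member lies 1.7 kcal/mol above that of the 4-fluorophenyl member. On the direction, the blind forecast that the 4-fluorophenyl member would have the lower barrier holds: the barrier in electronic energy above the separated molecules at ωB97M-V/def2-TZVP//B3LYP-D3(BJ)/def2-SVP in the gas phase for the 4-fluorophenyl member, 20.7 kcal/mol, is lower than that for the methoxymethyl member, 22.4 kcal/mol. The blind forecast of 2.5 kcal/mol for the gap by which the 4-fluorophenyl member would lie below the other, both barriers taken in electronic energy above the separated molecules at ωB97M-V/def2-TZVP//B3LYP-D3(BJ)/def2-SVP in the gas phase, came out 0.8 kcal/mol too large, which counts as a hit.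

The two transition states come next. By bond order is meant the Wiberg bond order in the IAO basis, by charge the IAO charge, at B3LYP-D3(BJ)/def2-SVP. The group stands on N4. The bond to ask about now is N4-C8, set against N5-C6. At the transition state of the 4-fluorophenyl member, N4-C8 is less advanced than N5-C6. In the second member, at the transition state of the methoxymethyl member, N4-C8 is less advanced than N5-C6. Along the path, the transition state is early in both members. Beyond these two bonds, the two members are about the same in the mean share of their change in bond order that the two forming bonds have made, the charge on N5, the charge on C8, the charge on C6 and the synchronicity, all at the transition state. On N4 itself, the charge on N4 at the transition state of the 4-fluorophenyl member, -0.24 e, is more positive than that at the transition state of the methoxymethyl member, -0.29 e.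

The step ends in rings such as `CCO[C@@]1(C)CN=NN1COC`, and the reaction energy in electronic energy between the separate, relaxed molecules of the two sides at ωB97M-V/def2-TZVP//B3LYP-D3(BJ)/def2-SVP in the gas phase for the methoxymethyl member, -32.2 kcal/mol, is lower than that for the 4-fluorophenyl member, -30.6 kcal/mol. Finally, the 4-fluorophenyl member has a barrier for the 4-fluorophenyl member of 12.8 kcal/mol in electronic energy above the separated molecules at B3LYP-D3(BJ)/def2-SVP in the gas phase. The methoxymethyl member has a barrier for the methoxymethyl member of 13.8 kcal/mol in electronic energy above the separated molecules at B3LYP-D3(BJ)/def2-SVP in the gas phase.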